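Start with what is drawn. The reactant `C=C(C)/[CH:9]=[CH:5]/[CH:7]=[CH:3]\[CH:4]=[CH2:1]` is an open chain of conjugated double bonds. C9 at one end of the reacting chain carries an isopropenyl group; C1 at the other end is a plain methylene carbon. The double bond in the middle of the chain, between C3 and C7, is drawn cis. In the product `C=C(C)[C@H:9]1[CH2:1][CH:4]=[CH:3][CH:7]=[CH:5]1` the new bond C1-C9 closes a six-membered ring. C4-C3 rises to a double bond, and so does C7-C5. C1-C4 drops to a single bond, as do C3-C7 and C5-C9. No bond breaks.

The forecaster reasoned that the chain would have to curl up and give away part of its conjugation ahead of any payback from the new single bond. It reasoned that the isopropenyl group extends the conjugation of the open chain, and that this extension would go once C9 becomes tetrahedral. The barrier should therefore sit slightly above that of the unsubstituted triene, and the energy released should be somewhat smaller. The forecaster argued that trading a pi bond for a sigma bond would still carry the reaction clearly toward the ring.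

To put numbers on this, energies are given in electronic energy at ωB97M-V/def2-TZVP//B3LYP-D3(BJ)/def2-SVP in the gas phase, unless something else is named, and a barrier is counted from the reactant at its lowest located minimum. For the ring closure the calculation gives a barrier of 31.8 kcal/mol in electronic energy above the reactant at its lowest located minimum at ωB97M-V/def2-TZVP//B3LYP-D3(BJ)/def2-SVP in the gas phase. On the height of the climb, the blind forecast of 30.0 kcal/mol for the barrier in electronic energy above the reactant at its lowest located minimum at ωB97M-V/def2-TZVP//B3LYP-D3(BJ)/def2-SVP in the gas phase came out 1.8 kcal/mol too low, which counts as a hit. The blind forecast of -15.0 kcal/mol for the reaction energy in electronic energy between the separate, relaxed molecules of the two sides at ωB97M-V/def2-TZVP//B3LYP-D3(BJ)/def2-SVP in the gas phase came out 1.4 kcal/mol too low, which counts as a hit.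

The same saddle point can be quoted in other kinds of energy. With the vibrations at rest counted in, going from electronic energy to electronic energy with zero-point energy at B3LYP-D3(BJ)/def2-SVP in the gas phase moves the barrier, counted from the reactant at its lowest located minimum, by 0.5 kcal/mol, which counts as about the same. The enthalpy of activation is the heat content of the saddle point minus that of the reactant, thermal energy included. Here going from electronic energy to enthalpy at B3LYP-D3(BJ)/def2-SVP in the gas phase lowers the barrier, counted from the reactant at its lowest located minimum, by 1.1 kcal/mol. Next in line stands a barrier of 32.1 kcal/mol in free energy (low modes after Grimme, 1 atm) above the reactant at its lowest located minimum at ωB97M-V/def2-TZVP//B3LYP-D3(BJ)/def2-SVP in the gas phase. Changing the standard state leaves a barrier of 32.1 kcal/mol in free energy (low modes after Grimme, 1 M) above the reactant at its lowest located minimum at ωB97M-V/def2-TZVP//B3LYP-D3(BJ)/def2-SVP in the gas phase.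

Then the method: with the saddle point and the minima on both sides kept as optimised at B3LYP-D3(BJ)/def2-SVP, the barrier in electronic energy above the reactant at its lowest located minimum in the gas phase comes to 30.6 kcal/mol at B3LYP-D3(BJ)/def2-SVP, 31.2 kcal/mol at B3LYP-D3(BJ)/def2-TZVP, 29.3 kcal/mol at PBE0-D3(BJ)/def2-SVP, 32.4 kcal/mol at ωB97X-D/def2-TZVP and 31.8 kcal/mol at ωB97M-V/def2-TZVP. One step at a time, set against B3LYP-D3(BJ)/def2-SVP, B3LYP-D3(BJ)/def2-TZVP//B3LYP-D3(BJ)/def2-SVP moves the barrier, counted from the reactant at its lowest located minimum, by 0.6 kcal/mol, which counts as about the same, both in electronic energy in the gas phase. Changing the functional, set against B3LYP-D3(BJ)/def2-SVP, PBE0-D3(BJ)/def2-SVP//B3LYP-D3(BJ)/def2-SVP lowers the barrier, counted from the reactant at its lowest located minimum, by 1.3 kcal/mol, both in electronic energy in the gas phase. Finally, set against B3LYP-D3(BJ)/def2-SVP, ωB97X-D/def2-TZVP//B3LYP-D3(BJ)/def2-SVP raises the barrier, counted from the reactant at its lowest located minimum, by 1.8 kcal/mol, both in electronic energy in the gas phase.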